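Start from what the drawing demands, `CC(C)C/[C:2](=[C:4](\C)[CH3:1])[CH:7]=[O:3]>>CC(C)C/[C:2]([C:4](C)=[CH2:1])=[CH:7]/[OH:3]`: the bond H1-C1 has to break and the bond H1-O3 has to form. As drawn, from left to right, this step is a [1,5] sigmatropic shift of hydrogen from a methyl group, cis to the carbonyl group, to the oxygen of an enone or enal, giving a dienol. Reading along the atoms, C1 is a methyl carbon on C4, C4 is double-bonded to C2, C2 carries C7, and C7 is double-bonded to O3. The drawn product adds further changes: C1-C4 rises to a double bond, C4-C2 drops to a single bond, C2-C7 rises to a double bond, and C7-O3 drops to a single bond. H1 ends on O3, in the dienol.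

This is bookkeeping. A sceptic wants the height of the saddle point between these two structures, and asks at once what that phrase means. Counted from which form of the reactant? In which kind of energy? At which level of theory, and in which medium? Does the figure stay put when the level changes and the geometries are held fixed?

The convention comes before any figure: barriers are counted from the reactant at its lowest located minimum; unless something else is named they are given in electronic energy, in the gas phase, at ωB97M-V/def2-TZVP//B3LYP-D3(BJ)/def2-SVP. On that footing, this step has a barrier of 29.5 kcal/mol in electronic energy above the reactant at its lowest located minimum at ωB97M-V/def2-TZVP//B3LYP-D3(BJ)/def2-SVP in the gas phase.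

One figure from one level is still one figure. What do the other levels give on the very same geometries? The barrier in electronic energy above the reactant at its lowest located minimum in the gas phase, always with the saddle point and the minima on both sides as optimised at B3LYP-D3(BJ)/def2-SVP, comes to 26.7 kcal/mol at B3LYP-D3(BJ)/def2-SVP, 30.1 kcal/mol at B3LYP/6-31G(d), 29.3 kcal/mol at M06-2X/def2-TZVP and 29.5 kcal/mol at ωB97M-V/def2-TZVP. How far does each stand from the value at the level of the geometries themselves? Taken in turn, in electronic energy in the gas phase, the change from B3LYP-D3(BJ)/def2-SVP to B3LYP/6-31G(d)//B3LYP-D3(BJ)/def2-SVP raises the barrier, counted from the reactant at its lowest located minimum, by 3.4 kcal/mol. Next, in electronic energy in the gas phase, the change from B3LYP-D3(BJ)/def2-SVP to M06-2X/def2-TZVP//B3LYP-D3(BJ)/def2-SVP raises the barrier, counted from the reactant at its lowest located minimum, by 2.6 kcal/mol.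

That leaves the other end of the path. Where does the step lead, counted between the two minima? The step has a 7.5 kcal/mol reaction energy in electronic energy between the minima at the two ends of the path at ωB97M-V/def2-TZVP//B3LYP-D3(BJ)/def2-SVP in the gas phase. The same path has a 9.3 kcal/mol reaction energy in electronic energy between the minima at the two ends of the path at B3LYP-D3(BJ)/def2-SVP in the gas phase.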